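`FC(F)[CH2:8][OH:3].COC(OC)[C:7](C(F)F)=[O:2]`

Notes to self on this step, starting with the groups. C8 carries a difluoromethyl group and the hydroxyl O3-H3, and H8 is bonded to C8 as well. C7 is a carbonyl carbon, double-bonded to O2, with a difluoromethyl group on one side and a dimethoxymethyl group on the other. As drawn: `FC(F)[CH2:8][OH:3].COC(OC)[C:7](C(F)F)=[O:2]>>FC(F)[CH:8]=[O:3].COC(OC)[C@@H:7](C(F)F)[OH:2]`.

As drawn, from left to right, this step is an uncatalysed transfer of two hydrogens from an alcohol to a carbonyl group. Reading the drawing, H8-C7 and H3-O2 form, H8-C8 and O3-H3 break, C8-O3 rises to a double bond and C7-O2 drops to a single bond. So H8 moves from C8 to C7, and H3 moves from O3 to O2.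

The forecaster reasoned that the difluoromethyl group on C8 would make H8 a poorer hydride donor and raise the barrier. The two groups on C7 should make that carbon markedly electrophilic and lower the barrier. The forecaster concluded that an activated carbonyl and a deactivated alcohol should give a barrier somewhat below that of unactivated partners. With no catalyst, the whole cost should be paid at one transition state. The forecaster expected both hydrogens to move in one concerted event with a single energy maximum. The forecaster reasoned that H3 would already be partway to O2 in the complex, so O3-H3 should change earlier than H8-C8. A mildly downhill reaction should place the transition state near the middle of the path.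

Now the calculation. Unless something else is named, barriers are counted from the complex of the two partners and given in electronic energy, in the gas phase, at B3LYP-D3(BJ)/def2-SVP. By bond order is meant the Wiberg bond order in the IAO basis.

For H8 and H3, 2% into the stretch of the path in which the bonds change, the electronic energy at B3LYP-D3(BJ)/def2-SVP in the gas phase stands at 8.4 kcal/mol above the complex of the two partners; H8-C7 is 1.95 Å long (bond order 0.04), H3-O2 is 1.69 Å long (0.09), H8-C8 is 1.11 Å long (0.88), O3-H3 is 0.98 Å long (0.78).

Where does the transition state lie? 50% of the stretch of the path in which the bonds change lies before the transition state. The blind forecast that the transition state would be central holds: at the transition state the four forming and breaking bonds stand, on average, at 51% of their change in bond order; under 40% counts as early and over 60% as late, so it is central; the per cent of the stretch measures something else, the place on the way.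

How high is the climb to it? The calculation gives a barrier of 34.7 kcal/mol at ωB97M-V/def2-TZVP//B3LYP-D3(BJ)/def2-SVP in the gas phase, in electronic energy, above the complex of the two partners. Next to that stands a barrier of 27.6 kcal/mol at B3LYP-D3(BJ)/def2-SVP in the gas phase, in electronic energy, above the complex of the two partners. The blind forecast of 38.0 kcal/mol for the barrier in electronic energy above the complex of the two partners at B3LYP-D3(BJ)/def2-SVP in the gas phase lies 10.4 kcal/mol over the calculated value.

And do the bonds change together or one after the other? Along the path H3-O2 and H8-C7 change together. On the sequence of the two breaking bonds, the blind forecast that O3-H3 would change before H8-C8 along the path stays open: the calculation does not settle it. The forecast that the path would run in one stage holds: the path has a single stage.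

Once more for H8 and H3, 76% into the stretch of the path in which the bonds change, the electronic energy at B3LYP-D3(BJ)/def2-SVP in the gas phase stands at 16.8 kcal/mol above the complex of the two partners; H8-C7 is 1.12 Å long (bond order 0.80), H3-O2 is 0.99 Å long (0.74), H8-C8 is 1.68 Å long (0.11), O3-H3 is 1.58 Å long (0.13).

The path goes on beyond the point at 76% of that stretch: the energy there is still 13.5 kcal/mol above the minimum at the product end of the path. The step carries a 3.3 kcal/mol reaction energy at B3LYP-D3(BJ)/def2-SVP in the gas phase, in electronic energy, between the minima at the two ends of the path.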